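Two bonds have to change in `C1CC(C(C2CCC2)[S@@H+:7][SiH2-:3])C1>>C1CC(C(C2CCC2)[S:7][SiH3:3])C1`: Si3-H7 forms and S7-H7 breaks. As drawn, from left to right, this step is a shift of a hydrogen from sulfur to silicon in the Lewis adduct of a silylene with a single thiol molecule, the second half of the insertion into the S-H bond, computed in the gas phase.

The left side is one molecule, drawn with two formal charges of opposite sign that cancel over the whole: S7 bears the plus and Si3 the minus. As drawn, S7 has three bonds, one each to H7, to Si3 and to a carbon, and one lone pair. That carbon belongs to a dicyclobutylmethyl group, in which a single methine centre holds two cyclobutane rings of four atoms each. Si3 on this side has two hydrogens and a lone pair of its own, and its three bonds with that pair give the minus charge. H7 is bonded to S7, and S7 is bonded to Si3, so the new partner of H7 is the atom adjacent to its old one. The right side is again one molecule, a silyl sulfide with no formal charge on any atom. With H7 attached, Si3 has three hydrogens and is a silyl group with four bonds and no lone pair. S7 on this side is a neutral sulfur with two bonds and two lone pairs.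

The class is one in which one molecule becomes another; everything here is at B3LYP-D3(BJ)/def2-SVP in the gas phase, the geometries and harmonic frequencies too; both reaction energies are taken between the reactant and the product, each at its lowest located minimum, the reactant side's energy being taken off the product side's; 298.15 K, every species an ideal gas at 1 atm; the entropy term means minus the temperature times the entropy of the product side less that of the reactant side, so lost entropy shows as a plus. In electronic energy the reaction energy is -42.5 kcal/mol, in free energy -41.8 kcal/mol: this step's correction comes to +0.7 kcal/mol. By itself the entropy term is +0.3 kcal/mol: no molecule is gained or lost, so almost none of the free motion becomes vibration, or vibration free motion; the remaining +0.4 kcal/mol of the correction comes from zero-point energy and thermal enthalpy. Leaving the class aside and counting all 17,607 computed steps in which one molecule becomes another, none larger than 26 non-hydrogen atoms, the median of the corrections is +0.1 kcal/mol and four in five fall between -1.6 kcal/mol and +3.1 kcal/mol; without a class to go by, the rule by the count of molecules gives the estimate: the electronic reaction energy itself, with a margin of 3.0 kcal/mol. Within the class, over 141 counted steps, the correction has its median at +1.3 kcal/mol; +0.5 kcal/mol to +2.2 kcal/mol holds four of five; the step told here stands inside that range. The reaction energy in free energy of a further step of this class is estimated as its electronic reaction energy plus 1.3 kcal/mol, the margin being 0.9 kcal/mol, that range's farthest reach from its median, which covers at least four in five of the counted steps; the two margins come from how far the corrections scatter; the error of the level itself is in neither; this class's margin exceeds half of its median correction (0.9 kcal/mol against 1.3 kcal/mol): four in five counted steps are corrected the same way, by anything from +0.5 kcal/mol to +2.2 kcal/mol, so the class's rule gives the sign rather than the amount. This step by the count of molecules: -42.5 kcal/mol unchanged, against -41.8 kcal/mol from the calculation, a gap of 0.7 kcal/mol, inside the count's margin of 3.0 kcal/mol. The class's rule, worked likewise: -42.5 kcal/mol plus 1.3 kcal/mol gives -41.2 kcal/mol, and that lies 0.6 kcal/mol from the computed -41.8 kcal/mol, inside the class's margin of 0.9 kcal/mol; on this step the class's rule is the closer of the two.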